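Study notes, one change. The step as drawn: `[CH2:6]=[NH+:2][CH2-:9].N#CC[CH:7]=[CH2:3]>>N#CC[C@H:7]1[CH2:9][NH:2][CH2:6][CH2:3]1`. The dipole is `[CH2:6]=[NH+:2][CH2-:9]`, with C6 and C9 as its two methylene ends and N2 between them, carrying a hydrogen. The alkene is `N#CC[CH:7]=[CH2:3]`, where C3 is a bare methylene end and C7 bears the one group that varies. That group is cyanomethyl here, and the other member has methyl instead, in `C[CH:7]=[CH2:3]`. The change therefore sits directly on a reacting atom, with the cyano group one carbon further out in the cyanomethyl member. Two bonds form, C6-C3 and C9-C7, and a ring of five atoms closes, giving `N#CC[C@@H]1CCNC1` and `C[C@H]1CCNC1`.

From the structures one would expect donation from the dipole into the empty orbital of the alkene to govern the reaction. The forecaster reasoned that a methyl group would slightly raise that orbital and do nothing to help the attack. The forecaster argued that the cyano group would pull electron density from the double bond and lower that orbital. The forecaster pictured a favourable electrostatic contact between the cyano group and the positively charged nitrogen as well. On both counts the cyanomethyl member should have the lower barrier, and the forecaster also guessed how wide the gap would be.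

Here the level is ωB97M-V/def2-TZVP//B3LYP-D3(BJ)/def2-SVP in the gas phase, energies are told in electronic energy and a barrier is measured from the separated molecules, save where something else is named. The blind forecast that the cyanomethyl member would have the lower barrier holds: the barrier in electronic energy above the separated molecules at ωB97M-V/def2-TZVP//B3LYP-D3(BJ)/def2-SVP in the gas phase for the methyl member, 1.7 kcal/mol, is higher than that for the cyanomethyl member, -4.7 kcal/mol. Now the gap itself. The blind forecast of 2.0 kcal/mol for the gap by which the cyanomethyl member would lie below the other, both barriers taken in electronic energy above the separated molecules at ωB97M-V/def2-TZVP//B3LYP-D3(BJ)/def2-SVP in the gas phase, came out 4.4 kcal/mol too small. Going from the methyl group to the cyanomethyl group, the barrier in electronic energy above the separated molecules at ωB97M-V/def2-TZVP//B3LYP-D3(BJ)/def2-SVP in the gas phase of the cyanomethyl member lies 6.4 kcal/mol below that of the methyl member.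

On to the transition states. The varied group stands on C7. The next bond to ask about is C9-C7. C9-C7 at the transition state of the cyanomethyl member, 2.54 Å, is longer than that bond at the transition state of the methyl member, 2.47 Å. C6-C3 is the other new bond. Within the cyanomethyl member, C6-C3 at the transition state of the cyanomethyl member, 2.48 Å, is shorter than C9-C7, 2.54 Å. The methyl member shows 2.50 Å for C6-C3 and 2.47 Å for C9-C7 at the transition state of the methyl member.

A note for reading the progress of each bond: the bond orders are of Wiberg's kind, in the IAO basis, at B3LYP-D3(BJ)/def2-SVP. In the cyanomethyl member, C6-C3 and C9-C7 are about equally far along at the transition state of the cyanomethyl member. In the methyl member, C6-C3 and C9-C7 are about equally far along at the transition state of the methyl member. The two members are about the same in the C6-C3 distance, the share of its change in bond order that C6-C3 has made and the share of its change in bond order that C9-C7 has made, all at the transition state. The transition state is early in both members.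

Now the end of the step, the closed ring. Here the reaction energy in electronic energy between the separate, relaxed molecules of the two sides at ωB97M-V/def2-TZVP//B3LYP-D3(BJ)/def2-SVP in the gas phase for the methyl member, -72.0 kcal/mol, is higher than that for the cyanomethyl member, -74.8 kcal/mol. One more pair of barriers to keep beside the first: the barrier in electronic energy above the separated molecules at B3LYP-D3(BJ)/def2-SVP in the gas phase for the methyl member, -0.5 kcal/mol, is higher than that for the cyanomethyl member, -7.5 kcal/mol.

Does the C9-C7 distance at the transition state go along with the barrier in this pair?

In this pair the lower barrier in electronic energy above the separated molecules at ωB97M-V/def2-TZVP//B3LYP-D3(BJ)/def2-SVP in the gas phase goes with the longer C9-C7 distance at the transition state.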